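The two reactants are `C[C:3](C)=[CH:9]N` and `C=[C:5](C)[NH:7]N`. In the first, C3 bears two methyl groups and is doubly bonded to C9, which bears a hydrogen atom and an amino group. In the second, C5 is a vinylic carbon with a methyl group and a terminal methylene group, and it is singly bonded to N7, the inner nitrogen of a hydrazine unit. The product `C=[C:5](C)[C:3](C)(C)[C@H:9](N)[NH:7]N` has the isopropenyl group on C3 and the hydrazine nitrogen on C9. Two bonds form and one breaks. C5-C3 forms, N7-C9 forms, and N7-C5 breaks, while C3-C9 drops to a single bond. The four reacting atoms make up a ring of four atoms at the transition state.

The forecaster reasoned that a single bond adding to a double bond in a four-centre arrangement has poor orbital overlap. It reasoned that the bond to be broken is a strong one, reinforced by conjugation of the nitrogen lone pair with the vinyl group. The forecaster judged C5 a poor electrophile, and it thought that donor stabilisation would bring only some relief. The barrier was therefore expected to be very high. For the geometry, the forecaster pictured the isopropenyl group bridging between N7 and C3. It reasoned that the amino group would stabilise an iminium-like C9, so that C9 would have little need of N7 at the saddle point. N7-C5 should then be substantially broken there, and N7-C9 should remain long. The cleavage of N7-C5 was expected to be further along than the closure of N7-C9.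

The saddle point and the energies are the RGD1 data set's: electronic energies at B3LYP-D3/TZVP in the gas phase, each side as the set optimised it, each molecule on its own. The set assigned the saddle point to this reaction with a trained classifier and reports no path followed from it at a DFT level. Bond orders (Wiberg, IAO basis) and IAO charges are ours, at B3LYP-D3(BJ)/def2-SVP on the set's geometries.

The optimised saddle point has lengths of 1.71 Å for C5-C3 and 1.98 Å for N7-C9 and 1.55 Å for N7-C5 at the transition state. For the breaking bond, the forecast of 2.10 Å for N7-C5 came out 0.55 Å too long. On the closing nitrogen-carbon contact: the forecast of 2.40 Å for N7-C9 came out 0.42 Å too long. How far has each bond come? The bond orders say that C5-C3 has made 76% of its change in bond order, and C5-C3 is further along than N7-C5 at the transition state. The blind forecast that N7-C5 would be further along than N7-C9 at the transition state does not hold: at the transition state, N7-C9 is further along than N7-C5; by the shares of their change, 44% for N7-C9 and 29% for N7-C5. The former double bond shows a bond order of 1.05 for C3-C9. As to the position of the saddle point between the two sides, on average the three forming and breaking bonds stand at 49% of their change in bond order, and the transition state is central.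

How high is the climb? The calculation finds a barrier of 56.8 kcal/mol above the separate reactants. Concerning this height, the blind forecast of 78.0 kcal/mol for the barrier came out 21.2 kcal/mol too high. The comparison of the two sides comes out as a reaction energy of -10.9 kcal/mol. The back reaction faces a reverse barrier above the product that comes to 67.7 kcal/mol.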